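The reaction as drawn is `O=[C:8]1[CH2:3][CH:6]=[C:4](C2CC2)[C@H:5](c2ccccc2)[O:2]1>>O=[C:8]=[O:2].c1ccc(/[CH:5]=[C:4](\C2CC2)[CH:6]=[CH2:3])cc1`. As drawn, from left to right, this step is a retro-hetero-Diels-Alder loss of carbon dioxide from a 3,6-dihydro-2-pyranone to a diene. The reactant holds a six-membered ring of five carbons and one oxygen. C8 is the carbonyl carbon of the ester group, bonded to O2 and to the methylene carbon C3. C3 is bonded in turn to C6, which carries one hydrogen and a double bond to C4. C4 bears the cyclopropyl group. Its neighbour C5 is the stereocentre of the ring, and it bears one hydrogen, the phenyl group and O2.

Reading the two sides against each other, two bonds break: C3-C8 breaks and C5-O2 breaks. O2-C8 rises to a double bond, which gives carbon dioxide. C3-C6 rises to a double bond, C4-C5 rises to a double bond, and C6-C4 drops to a single bond. In the diene, C3 is a methylene end, the cyclopropyl group stays on C4 and the phenyl group stays on C5.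

The saddle point of this change and the minima on both sides were optimised at B3LYP-D3(BJ)/def2-SVP, and each other level is a single point on those geometries. How high does the saddle point lie above the reactant, and how far does that number differ from level to level? What separates the two sides of the reaction?

Unless something else is named, an energy here is an electronic energy at B3LYP-D3(BJ)/def2-SVP in the gas phase, and a barrier is counted from the reactant at its lowest located minimum. The first single-point level keeps the basis set and takes another functional: in electronic energy in the gas phase, the change from B3LYP-D3(BJ)/def2-SVP to PBE0-D3(BJ)/def2-SVP//B3LYP-D3(BJ)/def2-SVP raises the barrier, counted from the reactant at its lowest located minimum, by 5.5 kcal/mol. The second keeps that functional and takes another basis set: in electronic energy in the gas phase, the change from B3LYP-D3(BJ)/def2-SVP to PBE0-D3(BJ)/def2-TZVP//B3LYP-D3(BJ)/def2-SVP raises the barrier, counted from the reactant at its lowest located minimum, by 2.3 kcal/mol. The third brings in another functional and another basis set: in electronic energy in the gas phase, the change from B3LYP-D3(BJ)/def2-SVP to ωB97X-D/6-311+G(d,p)//B3LYP-D3(BJ)/def2-SVP raises the barrier, counted from the reactant at its lowest located minimum, by 4.7 kcal/mol. For the saddle point itself, in the same order of levels, the barrier in electronic energy above the reactant at its lowest located minimum in the gas phase, always with the saddle point and the minima on both sides as optimised at B3LYP-D3(BJ)/def2-SVP, comes to 34.2 kcal/mol at B3LYP-D3(BJ)/def2-SVP, 39.7 kcal/mol at PBE0-D3(BJ)/def2-SVP, 36.4 kcal/mol at PBE0-D3(BJ)/def2-TZVP and 38.8 kcal/mol at ωB97X-D/6-311+G(d,p).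

The two sides of the reaction remain. The calculation gives a reaction energy in electronic energy between the separate, relaxed molecules of the two sides at B3LYP-D3(BJ)/def2-SVP in the gas phase that comes to 1.4 kcal/mol. Next comes a reaction energy in electronic energy between the separate, relaxed molecules of the two sides at PBE0-D3(BJ)/def2-SVP//B3LYP-D3(BJ)/def2-SVP in the gas phase that comes to 8.2 kcal/mol. Then comes a reaction energy in electronic energy between the separate, relaxed molecules of the two sides at PBE0-D3(BJ)/def2-TZVP//B3LYP-D3(BJ)/def2-SVP in the gas phase that comes to 3.3 kcal/mol. The third single-point level yields a reaction energy in electronic energy between the separate, relaxed molecules of the two sides at ωB97X-D/6-311+G(d,p)//B3LYP-D3(BJ)/def2-SVP in the gas phase that comes to 0.8 kcal/mol.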